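`CC(=O)c1ccc([C:5](=O)[O:3]/[CH:6]=[CH:4]\[C:1](C)=[O:8])cc1>>CC(=O)c1ccc([C:5](=O)[O:8]/[C:1](C)=[CH:4]\[CH:6]=[O:3])cc1`

`CC(C)(C)[C:5](=O)[O:3]/[CH:6]=[CH:4]\[C:1](C)=[O:8]>>CC(C)(C)[C:5](=O)[O:8]/[C:1](C)=[CH:4]\[CH:6]=[O:3]`

The pair shown is made of two reactions of a single class: from left to right as drawn, a 1,5-shift of an acyl group between the two oxygens of an enol ester of a 1,3-dicarbonyl compound each time.

The single change between the two structures is the group on C5: a benzene ring with an acetyl group on the ring carbon opposite the point of attachment in the 4-acetylphenyl member, and a carbon bearing three methyl groups in the tert-butyl member. The left-hand side of each reaction is an enol ester. C5 is its ester carbonyl carbon, bonded to O3, and O3 is bonded to C6. C6 is joined by a double bond to C4, and C4 is bonded to C1, a ketone carbon with O8 as its carbonyl oxygen. The right-hand side of each reaction is again an enol ester, with the acyl unit on the other oxygen: C5 is bonded to O8, O8 to the enol carbon C1, and C6 has become an aldehyde carbon with O3 as its carbonyl oxygen. Both reactions make the same bond changes. O8-C5 is a new bond, and O3-C5 is lost. C1-C4 rises to a double bond, and C6-O3 rises to a double bond. O8-C1 drops to a single bond, and C4-C6 drops to a single bond. On each side of both reactions, the changed group is bonded directly to C5, an atom whose bonds change.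

The four reaction energies are electronic energies, computed at B3LYP-D3(BJ)/def2-SVP; the four numbers rest on the structures optimised in the gas phase; lower means more negative or less positive, and a lower member is named only where the two differ by more than 1.0 kcal/mol; both reaction energies are defined alike: the difference between the reactant and the product, each at its lowest located minimum, with the left-hand side subtracted.

Taken in the gas phase, the reaction energy is 3.5 kcal/mol in the 4-acetylphenyl member's case and 1.9 kcal/mol in the tert-butyl member's, so that the tert-butyl member lies 1.6 kcal/mol lower.

For the reaction energy in a conductor-like polarizable continuum model of toluene the calculation returns 3.9 kcal/mol for the 4-acetylphenyl member and 2.3 kcal/mol for the tert-butyl member: the tert-butyl member is lower in reaction energy by 1.6 kcal/mol.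

On paper, the tert-butyl member's reaction forwards and the 4-acetylphenyl member's backwards add up to an exchange, whose energy is the tert-butyl member's reaction energy less the 4-acetylphenyl member's.

As the medium changes, the 4-acetylphenyl member's reaction energy shifts by +0.4 kcal/mol, the tert-butyl member's by +0.4 kcal/mol; the difference is -1.6 kcal/mol both times: unchanged to the tenth.

From 222 reactions of this class 292 pairs were formed and counted: a reaction energy shifts by 0.1 kcal/mol in the median, a difference by 0.2 kcal/mol (sizes only); eight in ten differences change by 0.4 kcal/mol at most; a lower member is named in the gas phase in 76 pairs; in the conductor-like model of toluene that member stays lower in 63, gives way in none, and the call is too close in 13; this pair was itself counted.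

Given a further pair from this class, the difference in the gas phase serves as the estimate in the conductor-like model of toluene, to within 0.4 kcal/mol eight times out of ten; the lower member stays the lower in 63 of 76 pairs that can be ranked; for a single reaction energy the median shift, 0.1 kcal/mol, is not above the 0.2 kcal/mol by which a difference changes; agreement between the two settings is counted; the accuracy of the continuum model is a separate matter.

The rule holds exactly here: the difference is the same to the tenth at both settings; in the gas phase as in the conductor-like model of toluene, the lower reaction energy belongs to the tert-butyl member.

How often such an estimate holds was counted on some computed cases of the class; for further cases it may hold less often.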